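Which groups sit on the reacting atoms in `C[C:9]#[N+:8][O-:6].CC[C:7]#[C:4]C(=O)OC>>CC[c:7]1[o:6][n:8][c:9](C)[c:4]1C(=O)OC`? In the left-hand molecule, C9 bears a methyl group. In the right-hand molecule, C7 bears an ethyl group and C4 bears a methyl ester group, whose carbonyl carbon is joined directly to C4. The step drawn here, read from left to right, is a 1,3-dipolar cycloaddition of a nitrile oxide to an alkyne.

What does each molecule bring to the step? The nitrile oxide brings a chain of three atoms: C9 is triply bonded to N8, and N8, with a positive formal charge, is singly bonded to O6, with a negative formal charge. The molecule is neutral overall. The alkyne brings its triple bond between C4 and C7. None of C9, C4 and C7 bears a hydrogen.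

Which bonds change? Two bonds form, each joining one molecule to the other. C9-C4 is a new carbon-carbon bond, between the methyl-bearing carbon of the nitrile oxide and the ester-bearing carbon of the alkyne. O6-C7 is a new carbon-oxygen bond, between the oxygen of the nitrile oxide and the ethyl-bearing carbon of the alkyne. Within the two molecules, C9-N8 drops to a double bond and C4-C7 drops to a double bond.

What is new in the product? It holds a ring of five atoms, in which O6 and N8 stand side by side and neither carries a formal charge. Each ring carbon keeps its group: the methyl group on C9, the ethyl group on C7, and the methyl ester group on C4, which now stands between them.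

Geometries from B3LYP-D3(BJ)/def2-SVP; on them electronic energies in the gas phase, barriers from the separated molecules.

The barrier of this step: 14.2 kcal/mol at M06-2X/def2-TZVP; 11.1 kcal/mol at ωB97M-V/def2-TZVP; the move, -3.1 kcal/mol.

The class's own record, 111 steps computed alike: a median move of -2.9 kcal/mol, eight of ten from -3.8 kcal/mol to -1.5 kcal/mol: this step lies inside that span.

In eight of ten or more of these steps the class's median, added to the barrier at M06-2X/def2-TZVP, gave the barrier at ωB97M-V/def2-TZVP to within 1.4 kcal/mol: on a next step of the class computed alike allow for that much.

For this step the sum is 11.3 kcal/mol and the barrier at ωB97M-V/def2-TZVP 11.1 kcal/mol: 0.2 kcal/mol apart, within the allowance; without the median added the miss is 3.1 kcal/mol; this step is itself among the 111 steps counted.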